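`CC(=O)[O:7][C@H:10]1[C@H:2]([O:6]C[C@H]2O[C@@H](Oc3ccc(O)cc3)[C@H](O)[C@@H](O)[C@@H]2O)[O:8][C@@H:9]([CH3:4])[C@H:5]([O:11]C(=O)c2ccc(O)cc2)[C@H:3]1[OH:1]`

A: Start with the ring C10-C2-O8-C9-C5-C3, the part of this molecule that moves: `CC(=O)[O:7][C@H:10]1[C@H:2]([O:6]C[C@H]2O[C@@H](Oc3ccc(O)cc3)[C@H](O)[C@@H](O)[C@@H]2O)[O:8][C@@H:9]([CH3:4])[C@H:5]([O:11]C(=O)c2ccc(O)cc2)[C@H:3]1[OH:1]`.

B: The motion is a tetrahydropyran ring moving out of its chair.

A: C10 carries an acetate ester through O7, and C2 is bonded to both O6 and the ring oxygen O8. From O6 a methylene leads to a second sugar ring, which bears free hydroxyls and a hydroxyphenoxy group.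

B: C9 carries the methyl C4, C5 carries a hydroxybenzoate ester through O11, and C3 keeps the free hydroxyl O1. The drawing fixes the configuration at every ring carbon and leaves the fold of the ring open.

A: The neural network potential OrbMol v2 produced both energies and geometries.

B: Which way does each of those groups point at the start?

A: O7 on C10 is axial, O6 on C2 is axial, C4 on C9 is equatorial, O11 on C5 is equatorial and O1 on C3 is equatorial in the starting chair.

B: Is that the lower of the two chairs?

A: The path starts from this chair, which need not be the lower one.

B: What shape does the ring take at the far end of the path?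

A: From the chair the ring moves to a boat-like form.

B: How far does the puckering travel along the way?

A: The total pucker of the ring moves from 0.57 Å through 0.56 Å at the transition state to 0.73 Å.

B: What does the passage cost in energy?

A: The zero is the starting form, in gas-phase electronic energy.

B: Leaving the chair takes a barrier of 8.4 kcal/mol.

A: The path was traced from one initial conformer.

B: Where does the boat-like form lie on that scale?

A: The step ends 5.6 kcal/mol above its start. The boat-like form faces a return barrier of 2.8 kcal/mol.

B: What stands behind these energies?

A: The potential approximates ωB97M-V with def2-TZVPD.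

B: What lies outside this single path?

A: Other ways out of this chair, and the other chair, were not computed.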